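Start with where the groups sit. In `[CH2:2]=[N+:6]([O-:3])CC(=O)OC` the nitrogen N6 carries a methylene arm that ends in a methyl ester, the oxygen O3 stands next to it with a negative formal charge, and C2 is a bare methylene end. In `[CH2:8]=[CH:5]C(=O)C(F)(F)F` the alkene has a bare methylene end at C8, while C5 carries the trifluoroacetyl group.

As drawn, from left to right, this step is a 1,3-dipolar cycloaddition of a nitrone to an alkene.

Reading the drawn structures, C2-C8 forms and O3-C5 forms, while C2-N6 drops to a single bond and C8-C5 drops to a single bond. The product is a five-membered ring that holds the nitrogen and the oxygen as neighbours. The transition state I am looking at is the exo one, with the trifluoroacetyl carbonyl s-cis to the C8-C5 double bond.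

From the structures one would expect the trifluoromethyl ketone to pull down the acceptor orbital of the alkene. The forecaster reasoned that the two partners were electronically well matched. That match should ease the climb from the separated molecules. The forecaster expected energy to be released since the carbon-carbon pi bond and the pi system of the nitrone would give way to two new sigma bonds. It thought that the trifluoroacetyl group would lose some conjugation with the alkene, and that this would temper the gain slightly.

First the terms of the count: what follows is electronic energy at ωB97M-V/def2-TZVP on geometries from B3LYP-D3(BJ)/def2-SVP in the gas phase wherever nothing else is named, with each barrier counted from the separated molecules. For the exo transition state with the trifluoroacetyl carbonyl s-cis, the calculation gives a 4.5 kcal/mol barrier in electronic energy above the separated molecules at ωB97M-V/def2-TZVP//B3LYP-D3(BJ)/def2-SVP in the gas phase. On the height of that climb, the blind forecast of 12.5 kcal/mol for the barrier in electronic energy above the separated molecules at ωB97M-V/def2-TZVP//B3LYP-D3(BJ)/def2-SVP in the gas phase lies 8.0 kcal/mol over the calculated value. The whole step has a reaction energy in electronic energy between the separate, relaxed molecules of the two sides at ωB97M-V/def2-TZVP//B3LYP-D3(BJ)/def2-SVP in the gas phase that comes to -34.8 kcal/mol. The blind forecast of -30.0 kcal/mol for the reaction energy in electronic energy between the separate, relaxed molecules of the two sides at ωB97M-V/def2-TZVP//B3LYP-D3(BJ)/def2-SVP in the gas phase lies 4.8 kcal/mol over the calculated value.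

A synthetic chemist rarely stops at the bare electronic figure, so I go through the other kinds of energy one at a time. Zero-point energy comes in first and gives a 6.0 kcal/mol barrier in electronic energy with zero-point energy above the separated molecules at ωB97M-V/def2-TZVP//B3LYP-D3(BJ)/def2-SVP in the gas phase. Enthalpy then gives a 5.4 kcal/mol barrier in enthalpy above the separated molecules at ωB97M-V/def2-TZVP//B3LYP-D3(BJ)/def2-SVP in the gas phase. The free-energy count opens with an 18.7 kcal/mol barrier in free energy (harmonic, 1 atm) above the separated molecules at ωB97M-V/def2-TZVP//B3LYP-D3(BJ)/def2-SVP in the gas phase.

The treatment of low modes after Grimme gives each vibration an entropy between that of a harmonic oscillator and that of a free rotor, closer to the rotor the softer the vibration, while zero-point energy and enthalpy stay harmonic. That treatment gives a 20.0 kcal/mol barrier in free energy (low modes after Grimme, 1 atm) above the separated molecules at ωB97M-V/def2-TZVP//B3LYP-D3(BJ)/def2-SVP in the gas phase. The remaining choice is the standard state, and with it the count stands at an 18.2 kcal/mol barrier in free energy (low modes after Grimme, 1 M) above the separated molecules at ωB97M-V/def2-TZVP//B3LYP-D3(BJ)/def2-SVP in the gas phase. Its harmonic counterpart is a 16.8 kcal/mol barrier in free energy (harmonic, 1 M) above the separated molecules at ωB97M-V/def2-TZVP//B3LYP-D3(BJ)/def2-SVP in the gas phase.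

All of these start from the separated molecules. A second starting point brings a 12.9 kcal/mol barrier in electronic energy above the complex of the two partners at ωB97M-V/def2-TZVP//B3LYP-D3(BJ)/def2-SVP in the gas phase. On the free-energy side stands a 14.0 kcal/mol barrier in free energy (low modes after Grimme, 1 M) above the complex of the two partners at ωB97M-V/def2-TZVP//B3LYP-D3(BJ)/def2-SVP in the gas phase.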